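On seeing the structures, the forecaster reasoned that the first matter should be polarity, and that the question would be which end of each molecule reaches for which. The step as drawn is `c1ccc([C:9]#[N+:5][S-:6])cc1.CO[C:3](C)=[CH2:4]>>CO[C@@:3]1(C)[S:6][N:5]=[C:9](c2ccccc2)[CH2:4]1`. As drawn, from left to right, this step is a 1,3-dipolar cycloaddition of a nitrile sulfide to an alkene. Partner A is `[S-:6][N+:5]#[C:9]c1ccccc1`, which bears N5, S6 and C9, and partner B is `[CH2:4]=[C:3](C)OC`, which bears C3 and C4. The drawn product holds a five-membered ring. The bonds that must form are C9-C4 and S6-C3. C3 carries a methoxy group and a methyl group, C4 is the terminal methylene carbon, and C9 carries the phenyl ring.

The forecaster pictured partner A as a linear dipole with its negative charge on the terminal sulfur S6 and an electrophilic carbon at C9. It thought that C4 would be the nucleophilic end of partner B and that C3 would best carry positive character. The forecaster concluded that the pairing of C9 with C4 and of S6 with C3 should be matched in polarity. It expected C9-C4 to lead and S6-C3 to lag.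

The forecaster reasoned that a reactive dipole should face a small gap to a good donor alkene. The methoxy group was expected to lower the barrier somewhat. Substitution at C3 and the bending of the linear dipole were expected to raise it slightly. The forecaster judged that these influences should settle on a single figure for the electronic barrier.

The forecaster assumed that a leading carbon-carbon bond in a cycloaddition would stay stretched at the saddle point, and it reasoned that C9-C4 should have such a length. Sulfur was expected to form a long bond to carbon even once that bond was complete. The lagging S6-C3 bond should therefore be considerably longer than C9-C4. The forecaster reasoned that the step would be strongly exothermic, with two sigma bonds and a ring to gain. It concluded that both bonds would be far from their final lengths at the saddle point, and that the transition state should be early.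

The calculation can now speak to these items in turn. The path runs in one stage. For the energies, energies are given in electronic energy at ωB97M-V/def2-TZVP//B3LYP-D3(BJ)/def2-SVP in the gas phase and a barrier is counted from the separated molecules, unless something else is named. The frontier orbitals of the separated partners come next. Here, the gap from the HOMO of partner B to the LUMO of partner A at B3LYP-D3(BJ)/def2-SVP, 4.2 eV, is smaller than the gap from the HOMO of partner A to the LUMO of partner B at B3LYP-D3(BJ)/def2-SVP, 6.7 eV. Across the whole step, the calculation has a reaction energy of -48.3 kcal/mol in electronic energy between the separate, relaxed molecules of the two sides at ωB97M-V/def2-TZVP//B3LYP-D3(BJ)/def2-SVP in the gas phase.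

The cost of reaching the saddle point falls on both partners. On the side of distortion, the electronic distortion energy of partner A at B3LYP-D3(BJ)/def2-SVP in the gas phase, 15.1 kcal/mol, is larger than that of partner B, 6.4 kcal/mol. The 15.1 kcal/mol of electronic energy to distort partner A, the 6.4 kcal/mol of electronic energy to distort partner B and the electronic interaction energy of -15.6 kcal/mol between them add up to the barrier of 5.9 kcal/mol in electronic energy above the separated molecules at B3LYP-D3(BJ)/def2-SVP in the gas phase. The climb itself comes out as an 11.9 kcal/mol barrier in electronic energy above the separated molecules at ωB97M-V/def2-TZVP//B3LYP-D3(BJ)/def2-SVP in the gas phase. The blind forecast of 12.0 kcal/mol for the barrier in electronic energy above the separated molecules at ωB97M-V/def2-TZVP//B3LYP-D3(BJ)/def2-SVP in the gas phase turned out 0.1 kcal/mol too high, which counts as a hit.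

The geometry of the saddle point is the next question. The optimised structure has C9-C4 at 2.19 Å at the transition state. The forecast of 2.15 Å for C9-C4 turned out 0.04 Å too short, which counts as a hit. The same structure shows S6-C3 at 3.04 Å. The forecast of 2.60 Å for S6-C3 turned out 0.44 Å too short. For reference, the path ends with C9-C4 at 1.52 Å at the product end of the path and S6-C3 at 1.90 Å.

Lengths alone leave open how the electrons have moved, and two further measures enter here. In what comes next, by bond order is meant the Wiberg bond order in the IAO basis, by charge the IAO charge, at B3LYP-D3(BJ)/def2-SVP. The bond order of S6-C3 at the transition state, 0.16, is smaller than that of C9-C4, 0.31. Within the two partners, the saddle point has a C9-N5 bond order of 2.11 at the transition state and a C4-C3 bond order of 1.53. Between them, partner B has given up 0.12 e of charge at the transition state, and partner A has taken up 0.12 e of charge at the transition state. As for the sequence, along the path C9-C4 changes before S6-C3, and the calculation assigns a synchronicity of 0.72 at the transition state. C9-C4 has made 31% of its change in bond order at the transition state, and S6-C3 has made 18% of its change in bond order. The two forming bonds have made 24% of their change in bond order on average. The blind forecast that the transition state would be early holds: the saddle point is early.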